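Student: In `O=[C:1]1[CH:8]=[C:2](c2ccoc2)[C@@H:9]1F>>O=[C:1]=[CH:8]/[C:2](c1ccoc1)=[CH:9]\F`, how far along its path does the saddle point lie, and where does that stand among steps of the same class?

Tutor: Begin with the bonds that have to be made and broken, and read them off the labels. One bond breaks: C1-C9, the single bond between the carbonyl carbon and the carbon that carries fluorine. No bond forms between atoms that were apart in the reactant. Three other bonds change their order. C1-C8 rises to a double bond. C2-C9 rises to a double bond. C8-C2 drops to a single bond.

The step drawn here, read from left to right, is an electrocyclic ring opening of a cyclobutenone to a vinylketene.

Now take the reactant atom by atom. In `O=[C:1]1[CH:8]=[C:2](c2ccoc2)[C@@H:9]1F` the ring has four atoms, C1, C8, C2 and C9 in that order, and C9 is bonded back to C1. C1 is the carbonyl carbon and carries the oxygen outside the ring by a double bond. C8 carries one hydrogen and is joined to C2 by the double bond of the ring. C2 carries the one carbon substituent of this step, a furan ring, attached through a furan carbon that is not bonded to the furan oxygen. C9 carries a fluorine and a hydrogen, and it is the one stereocentre drawn. The fluorine therefore stands directly on one end of the bond that breaks, and the furan ring stands on C2, the ring neighbour of that same atom, C9.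

Next read the product. In `O=[C:1]=[CH:8]/[C:2](=[CH:9]\F)c1ccoc1` the four-membered ring is gone, and an open chain of four carbons stands in its place, running C1, C8, C2, C9. C1 is now the central carbon of the ketene unit, double-bonded to the oxygen on one side and to C8 on the other. C8 still carries its hydrogen. C2 still carries the furan ring and is now double-bonded to C9. C9 is the end of the chain, with its fluorine and its hydrogen, and it is a stereocentre no more; the double bond at C9 is drawn with a fixed geometry. The furan ring stays as it was, with none of its own bonds taking part as drawn. Reactant and product are isomers, with the same atoms on both sides. What remains is where the saddle point lies between these two ends.

Energies are electronic, at B3LYP-D3(BJ)/def2-SVP in the gas phase, counted from the minimum at the reactant end of the path; how far a bond has come means the share made of its change in Wiberg bond order between the path's two ends. 33.7 kcal/mol is the barrier, -2.0 kcal/mol the reaction energy. The saddle point has C1-C9 at 2.12 Å (bond order 0.40). The 632 steps of its class, computed alike, have a median of 59% for how far the breaking bond has come at the saddle point, and eight of ten lie between 56% and 63%; here it is 58%: this step lies inside that span. Cut in two at their median reaction energy, -1.5 kcal/mol, these steps part so: the half with the lower reaction energies has its saddle points at a median of 58%, the other half at 60%: in this class the bonds have come less far at the saddle points of the steps with the lower reaction energies; this step is of the half with the lower reaction energies. Its class beside two others computed alike, in the order of their median reaction energies; each gives that median and the median of how far the bonds have come at the saddle points: 205 steps of the kind a 1,3-dipolar cycloaddition of a nitrile sulfide to an alkyne: -75.4 kcal/mol, 18%; 90 steps of the kind a Wolff rearrangement: -23.2 kcal/mol, 40%; this step's own class, 632 steps: -1.5 kcal/mol, 59%. Eight of ten or more of the steps of this step's class keep within 4 points of its median; allow for as much on a next step of the class; less far the lower that next step's reaction energy. At the more reliable ωB97M-V/def2-TZVP the median reaction energy for the 1,3-dipolar cycloaddition of a nitrile sulfide to an alkyne would be about -83 kcal/mol in place of -75.4 kcal/mol. At ωB97M-V/def2-TZVP the median reaction energy for the Wolff rearrangement would be about -33 kcal/mol in place of -23.2 kcal/mol.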